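The forecaster could see the drawn structures, the list of bonds that change, and the method to be used. It could see no energy, no distance and no bond order. The reactant is `[H]/N=[CH:4]/[N+:5](=C)/[C:7](=[C-:2]\[H])[NH2:3]`. As drawn, N5 carries a formal positive charge and C2 a formal negative one. N5 is bonded to C4, to C7 and to a methylene carbon, and the amino nitrogen N3 sits on C7. The products are `C=[N:5][C:7]#[CH:2]` and `[H]/N=[CH:4]/[NH2:3]`, both drawn without formal charges.

Which bonds have to move? N3-C4 forms, N3-C7 breaks, and C4-N5 breaks. The atoms N3, C4, N5 and C7 make up the ring of four atoms in which this takes place. In the drawn structures C7-C2 goes from a double bond to a triple bond.

How did the forecaster arrive at a barrier? The forecaster reasoned that the lone pair of N3 would swing onto C4. It thought that C4 should be made receptive by the positive charge on the neighbouring N5. The forecaster argued that the push from the carbanion at C2 should keep the barrier in check. It reasoned, on the other side, that a four-centred arrangement with three bond changes would be costly, and that the amino nitrogen would have to rotate out of conjugation.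

What did it think about the geometry? The forecaster expected the new N3-C4 contact to be developed yet still stretched at the saddle point. It reasoned that C4 would have to begin releasing N5 before N3 could bind completely, so that C4-N5 should be elongated to a moderate degree. The forecaster judged that these bond changes, set against the pull of the driving force, should leave a central transition state.

What does the optimised saddle point look like along the new bond? It has a single imaginary frequency of 478i cm-1, and it shows an N3-C4 distance of 1.69 Å at the transition state. On this distance, the forecast of 1.85 Å for N3-C4 came out 0.16 Å too long. The completed bond ends as an N3-C4 distance of 1.36 Å at the product end of the path.

How far has the bond between C4 and N5 stretched? It starts from a C4-N5 distance of 1.44 Å at the reactant end of the path, and the calculation finds a C4-N5 distance of 1.70 Å at the transition state. The forecast of 1.75 Å for C4-N5 came out 0.05 Å too long, which counts as a hit. The third bond of the ring can be set beside it: C4-N5 at the transition state, 1.70 Å, is longer than N3-C7, 1.49 Å.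

How high is the climb? For what comes next, energies are given in electronic energy at ωB97M-V/def2-TZVP//B3LYP-D3(BJ)/def2-SVP in the gas phase, unless something else is named, and a barrier is counted from the minimum at the reactant end of the path. The path passes over a barrier of 25.2 kcal/mol in electronic energy above the minimum at the reactant end of the path at ωB97M-V/def2-TZVP//B3LYP-D3(BJ)/def2-SVP in the gas phase. Concerning this height, the blind forecast of 22.0 kcal/mol for the barrier in electronic energy above the minimum at the reactant end of the path at ωB97M-V/def2-TZVP//B3LYP-D3(BJ)/def2-SVP in the gas phase came out 3.2 kcal/mol too low.

Where along the bond changes does the saddle point lie? A word on the measures used: the charges are IAO charges and the bond orders are of Wiberg's kind, in the IAO basis, at B3LYP-D3(BJ)/def2-SVP. Bond by bond, N3-C4 has made 51% of its change in bond order at the transition state, C4-N5 has made 40% of its change in bond order, and N3-C7 has made 17% of its change in bond order. Over the whole set, on average the three forming and breaking bonds stand at 36% of their change in bond order. As to the position, the blind forecast that the transition state would be central does not hold: the saddle point is early.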